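Which number is "the barrier" of this step, when several are quoted for one saddle point?

Let us begin with the bonds that change, and for that we need the reaction as drawn: `C/[N:8]=[N+:3](\C)[N-:4]c1ccccc1Cl.C[C:2]#[CH:1]>>C[N:8]1[N:3](C)[N:4](c2ccccc2Cl)[C:2](C)=[CH:1]1`. Two bonds form, N8-C1 and N4-C2, and they close a ring of five atoms: N8, N3, N4, C2 and C1. N8-N3 drops to a single bond. C1-C2 is drawn triple on the left and double on the right. N3 bears a formal positive charge and N4 a formal negative one, and both are neutral in the product. N8 and N3 each carry a methyl group, N4 keeps its chlorophenyl ring, and C2 brings a methyl group along while C1 carries a hydrogen. The step drawn here, read from left to right, is a 1,3-dipolar cycloaddition of an azimine to an alkyne.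

Your question now splits in two. Which kind of energy is quoted? From which starting point is it counted? Every number below belongs to the same saddle point. The level is ωB97M-V/def2-TZVP//B3LYP-D3(BJ)/def2-SVP in the gas phase and the energies are given in electronic energy, unless something else is named; a barrier is counted from the separated molecules.

Take the bare electronic energy to begin with, which gives a barrier in electronic energy above the separated molecules at ωB97M-V/def2-TZVP//B3LYP-D3(BJ)/def2-SVP in the gas phase that comes to 16.9 kcal/mol. Zero-point energy is the vibrational energy that a molecule keeps even at absolute zero. With that term in place, the step has a barrier in electronic energy with zero-point energy above the separated molecules at ωB97M-V/def2-TZVP//B3LYP-D3(BJ)/def2-SVP in the gas phase that comes to 17.9 kcal/mol. Enthalpy comes next, at a barrier in enthalpy above the separated molecules at ωB97M-V/def2-TZVP//B3LYP-D3(BJ)/def2-SVP in the gas phase that comes to 17.3 kcal/mol. Free energy brings a barrier in free energy (harmonic, 1 atm) above the separated molecules at ωB97M-V/def2-TZVP//B3LYP-D3(BJ)/def2-SVP in the gas phase that comes to 30.1 kcal/mol. Grimme's treatment of the low modes gives a barrier in free energy (low modes after Grimme, 1 atm) above the separated molecules at ωB97M-V/def2-TZVP//B3LYP-D3(BJ)/def2-SVP in the gas phase that comes to 30.1 kcal/mol. A change of standard state brings a barrier in free energy (low modes after Grimme, 1 M) above the separated molecules at ωB97M-V/def2-TZVP//B3LYP-D3(BJ)/def2-SVP in the gas phase that comes to 28.2 kcal/mol.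

Now the starting point. So far every count began at the separated molecules. The other zero is the complex that the two molecules form. From that complex, the bare electronic count gives a barrier in electronic energy above the complex of the two partners at ωB97M-V/def2-TZVP//B3LYP-D3(BJ)/def2-SVP in the gas phase that comes to 23.2 kcal/mol. In free energy with the low modes after Grimme, the same zero gives a barrier in free energy (low modes after Grimme, 1 atm) above the complex of the two partners at ωB97M-V/def2-TZVP//B3LYP-D3(BJ)/def2-SVP in the gas phase that comes to 25.0 kcal/mol.

How far apart do these two zeros lie? Counted from the complex of the two partners the barrier in electronic energy at B3LYP-D3(BJ)/def2-SVP in the gas phase is 8.2 kcal/mol higher than counted from the separated molecules. The depth of the complex is no sharp number here: in a double-zeta basis close partners borrow each other's basis functions, and that lowers both the complex and the transition state by a few kcal/mol against the separated molecules.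

Where does the step lead once the ring has closed? The step has a reaction energy in electronic energy between the minima at the two ends of the path at ωB97M-V/def2-TZVP//B3LYP-D3(BJ)/def2-SVP in the gas phase that comes to -42.9 kcal/mol. The same step shows a reaction energy in electronic energy between the minima at the two ends of the path at B3LYP-D3(BJ)/def2-SVP in the gas phase that comes to -38.7 kcal/mol.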